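`CC[N:9]=[N+:7]=[N-:2].C/[CH:6]=[CH:8]/OC(F)(F)F`

Exam question: how far does the barrier of this step differ from level to level when a single set of optimised structures is kept?

The ring in which the bonds change holds five reacting atoms at the saddle point, N9, N7, N2, C8 and C6, and the drawn reaction shows where they come from: `CC[N:9]=[N+:7]=[N-:2].C/[CH:6]=[CH:8]/OC(F)(F)F>>CC[N:9]1[N:7]=[N:2][C@H:8](OC(F)(F)F)[C@H:6]1C`. On the left, N9 carries the ethyl group, N7 stands in the middle of the three nitrogens and N2 is the free end. In the other molecule, C6 carries the methyl group and C8 the trifluoromethoxy group. N9-C6 forms as a new bond, and N2-C8 forms as the second one. C6-C8 drops to a single bond, and N9-N7 drops to a single bond. The step drawn here, read from left to right, is a 1,3-dipolar cycloaddition of an azide to an alkene.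

The saddle point and the minima on both sides were optimised at B3LYP-D3(BJ)/def2-SVP, and each of the four further levels is a single point on those structures. How high is the barrier to this step, and what does each further level do to it? What follows is electronic energy at B3LYP-D3(BJ)/def2-SVP in the gas phase, with each barrier counted from the separated molecules, wherever nothing else is named.

When only the basis set is exchanged, from B3LYP-D3(BJ)/def2-SVP to B3LYP-D3(BJ)/6-31G(d)//B3LYP-D3(BJ)/def2-SVP the barrier, counted from the separated molecules, moves by 0.9 kcal/mol: the two values count as about the same; both barriers are in electronic energy in the gas phase. With another functional and another basis set, from B3LYP-D3(BJ)/def2-SVP to M06-2X/6-311+G(d,p)//B3LYP-D3(BJ)/def2-SVP the barrier, counted from the separated molecules, rises by 5.5 kcal/mol; both barriers are in electronic energy in the gas phase. If the basis set of the geometry's own level stays and the functional is exchanged, from B3LYP-D3(BJ)/def2-SVP to ωB97X-D/def2-SVP//B3LYP-D3(BJ)/def2-SVP the barrier, counted from the separated molecules, rises by 4.3 kcal/mol; both barriers are in electronic energy in the gas phase. With that same functional on a second basis set, from B3LYP-D3(BJ)/def2-SVP to ωB97X-D/def2-TZVP//B3LYP-D3(BJ)/def2-SVP the barrier, counted from the separated molecules, rises by 10.0 kcal/mol; both barriers are in electronic energy in the gas phase.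

Now for the barriers themselves: level after level on the same structures (the saddle point and the minima on both sides, from B3LYP-D3(BJ)/def2-SVP), the barrier in electronic energy above the separated molecules in the gas phase reads 15.9 kcal/mol at B3LYP-D3(BJ)/def2-SVP, 15.0 kcal/mol at B3LYP-D3(BJ)/6-31G(d), 21.4 kcal/mol at M06-2X/6-311+G(d,p), 20.2 kcal/mol at ωB97X-D/def2-SVP and 25.9 kcal/mol at ωB97X-D/def2-TZVP.

What energy does the whole step release or take up between its two ends? For the step as drawn, the calculation arrives at a reaction energy of -29.0 kcal/mol between the separate, relaxed molecules of the two sides, in electronic energy at B3LYP-D3(BJ)/def2-SVP in the gas phase. Single points on the same minima bring a reaction energy of -30.4 kcal/mol between the separate, relaxed molecules of the two sides, in electronic energy at B3LYP-D3(BJ)/6-31G(d)//B3LYP-D3(BJ)/def2-SVP in the gas phase and a reaction energy of -32.4 kcal/mol between the separate, relaxed molecules of the two sides, in electronic energy at M06-2X/6-311+G(d,p)//B3LYP-D3(BJ)/def2-SVP in the gas phase. The remaining two levels bring a reaction energy of -36.0 kcal/mol between the separate, relaxed molecules of the two sides, in electronic energy at ωB97X-D/def2-SVP//B3LYP-D3(BJ)/def2-SVP in the gas phase and a reaction energy of -29.5 kcal/mol between the separate, relaxed molecules of the two sides, in electronic energy at ωB97X-D/def2-TZVP//B3LYP-D3(BJ)/def2-SVP in the gas phase.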